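Let us start with what the drawing gives us. On the left of the board stands the nitrone `C1C[N+:6]([O-:4])=[CH:7]C1`, with C7 and O4 as its two ends and N6 between them. The alkene `C/[CH:9]=[CH:2]/C=O` carries a methyl group on C9 and a formyl group on C2. Its counterpart in this comparison, `C/[CH:9]=[CH:2]/[N+](=O)[O-]`, carries the same methyl group on C9 and a nitro group on C2. Written out for the formyl member, the reaction is `C1C[N+:6]([O-:4])=[CH:7]C1.C/[CH:9]=[CH:2]/C=O>>C[C@@H:9]1[C@H:7]2CCC[N:6]2[O:4][C@H:2]1C=O`. C7-C9 forms and O4-C2 forms, so a new ring of five atoms closes across the alkene. C7-N6 drops to a single bond, and C9-C2 drops to a single bond. The one thing we change is the group on C2, and C2 is an atom that gains a bond. The nitrone and the methyl group stay exactly as they are.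

What should that swap do? The forecaster reasoned that the nitrone would supply electrons to the alkene in both cases. It thought that a nitro group would pull charge from the alkene far more strongly than a formyl group. The forecaster expected the nitro group to be the better acceptor of the charge flowing in at the transition state. That charge transfer should bring a larger stabilisation, and the nitro alkene should have the lower barrier of the two. The forecaster guessed a value for the gap as well.

The level is ωB97M-V/def2-TZVP//B3LYP-D3(BJ)/def2-SVP in the gas phase, the energies are given in electronic energy and a barrier is counted from the separated molecules, unless something else is named. On the order of the two members, the blind forecast that the nitro member would have the lower barrier holds: the barrier in electronic energy above the separated molecules at ωB97M-V/def2-TZVP//B3LYP-D3(BJ)/def2-SVP in the gas phase for the nitro member, 8.4 kcal/mol, is lower than that for the formyl member, 10.6 kcal/mol. The blind forecast of 3.0 kcal/mol for the gap by which the nitro member would lie below the other, both barriers taken in electronic energy above the separated molecules at ωB97M-V/def2-TZVP//B3LYP-D3(BJ)/def2-SVP in the gas phase, came out 0.8 kcal/mol too large, which counts as a hit. Set side by side, the barrier in electronic energy above the separated molecules at ωB97M-V/def2-TZVP//B3LYP-D3(BJ)/def2-SVP in the gas phase of the nitro member lies 2.2 kcal/mol below that of the formyl member.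

What do the two transition states look like? By bond order is meant the Wiberg bond order in the IAO basis, by charge the IAO charge, at B3LYP-D3(BJ)/def2-SVP. The swapped group stands on C2. The bond to ask about next is O4-C2. Here O4-C2 at the transition state of the nitro member, 2.22 Å, is shorter than that bond at the transition state of the formyl member, 2.26 Å. C2 itself carries a charge too, and the charge on C2 at the transition state of the nitro member, -0.08 e, is more positive than that at the transition state of the formyl member, -0.16 e. What about the other new bond and the other reacting atoms? The two members are about the same in the C7-C9 distance, the charge on C7, the charge on O4 and the charge on C9, all at the transition state. How do the two new bonds compare within each member? C7-C9 is further along than O4-C2 at the transition state of the formyl member. At the transition state of the nitro member, C7-C9 is further along than O4-C2. Along the path, the transition state is early in both members.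

Where does the step end? The reaction energy in electronic energy between the separate, relaxed molecules of the two sides at ωB97M-V/def2-TZVP//B3LYP-D3(BJ)/def2-SVP in the gas phase for the formyl member, -28.3 kcal/mol, is higher than that for the nitro member, -34.7 kcal/mol. A second pair of barriers goes on the board: the barrier in electronic energy above the separated molecules at B3LYP-D3(BJ)/def2-SVP in the gas phase for the nitro member, 1.5 kcal/mol, is lower than that for the formyl member, 3.6 kcal/mol.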